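In `C/[N:2]=[C:4](\C)[O:7][C:9](=O)c1ccc(C#N)cc1>>C[N:2]([C:4](C)=[O:7])[C:9](=O)c1ccc(C#N)cc1`, you have one bond to make, N2-C9, and one bond to break, O7-C9.

As drawn, from left to right, this step is a Mumm rearrangement.

What is the molecule on the left? Start at N2: it carries a methyl group and is joined to C4 by a double bond. C4 carries a second methyl group and has a single bond to O7. O7 is bonded in turn to C9, a carbonyl carbon whose other partner is a benzene ring, with a cyano group para to C9. Read along the chain of reacting atoms and you meet N2, C4, O7 and C9, with N2 and C9 at its two ends.

And the molecule on the right? It is an isomer of the one on the left, an imide. N2 now has three carbon neighbours: its methyl group, C4 and C9. C4 is the carbonyl carbon of an acetyl group, with O7 as its carbonyl oxygen. C9 is the carbonyl carbon of the cyanobenzoyl group.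

Which atom changes partner? C9 passes from O7 to N2, and O7 is left with C4 as its one neighbour. What becomes of the link between N2 and C4? C4-N2 drops to a single bond. And the link between C4 and O7? C4-O7 rises to a double bond.

The comparison is of electronic energies in the gas phase; the two levels differ in how the energy is computed, not in the structures: the geometries are those of B3LYP-D3(BJ)/def2-SVP; a reaction energy is the difference between the reactant and the product, each at its lowest located minimum.

For this step the calculation gives a reaction energy of -15.6 kcal/mol at B3LYP-D3(BJ)/def2-SVP and of -14.2 kcal/mol at B3LYP-D3(BJ)/def2-TZVP; that is a shift of +1.4 kcal/mol.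

For this class (155 counted steps), the same change of level shifts the reaction energy by +2.1 kcal/mol in the median, by +1.2 kcal/mol to +2.9 kcal/mol in eight of ten; this step is among those counted and lies inside that span.

On a further step of the class, add 2.1 kcal/mol to the value at B3LYP-D3(BJ)/def2-SVP, and the result estimates that step's reaction energy at B3LYP-D3(BJ)/def2-TZVP, give or take 0.9 kcal/mol, that span's farthest reach from its median; the margin tells how well the one level can stand in for the other in this class, not how accurate either is.

This step by the rule: -15.6 kcal/mol plus 2.1 kcal/mol comes to -13.5 kcal/mol; the calculation at B3LYP-D3(BJ)/def2-TZVP has -14.2 kcal/mol, 0.7 kcal/mol away, inside the margin; if the 2.1 kcal/mol is left out, the gap comes to 1.4 kcal/mol.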